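Which bonds have to be made and broken in `c1ccc([N+:2](=[CH2:5])[O-:8])cc1.C1[CH:3]=[CH:1]1>>c1ccc([N:2]2[CH2:5][C@@H:3]3C[C@@H:1]3[O:8]2)cc1`, and what do I allow for when I read its barrier?

As drawn, from left to right, this step is a 1,3-dipolar cycloaddition of a nitrone to an alkene.

Let us go through it slowly, starting from those bonds. Two have to be made: C5-C3 and O8-C1. None has to be broken outright. Two double bonds give way: C5-N2 drops to a single bond, and C3-C1 drops to a single bond.

Now take the molecules one at a time. On the left stands the nitrone, with three atoms in a row: the methylene carbon C5, the nitrogen N2 and the oxygen O8. N2 carries a formal positive charge and a phenyl ring, O8 carries a formal negative charge and has N2 as its one neighbour, and C5 carries two hydrogens. On the right stands cyclopropene, a three-membered carbon ring. C3 and C1 are its two alkene carbons, each with one hydrogen, and the third ring atom is a methylene carbon without a label. The two ends of the three-atom row meet the two ends of the double bond: C5 pairs with C3, and O8 pairs with C1.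

At the saddle point of this step, the reacting atoms C5, C3, C1, O8 and N2 form a ring of five atoms, and its shape is endo.

The product holds a new five-membered ring of N2, C5, C3, C1 and O8, which shares C3-C1 with the three-membered ring. The formal charges are gone, and C3 and C1 are stereocentres as drawn.

Both barriers are electronic energies in the gas phase, counted from the complex of the two partners, on geometries from B3LYP-D3(BJ)/def2-SVP. The two molecules first bind to a complex that lies 5.9 kcal/mol below them at B3LYP-D3(BJ)/def2-SVP; the saddle point lies above that complex and 1.8 kcal/mol below the separated molecules: hence the barriers here count from the complex. The depth of the complex is no sharp number here: in a double-zeta basis close partners borrow each other's basis functions, and that lowers both the complex and the transition state by a few kcal/mol against the separated molecules. +3.2 kcal/mol: by so much this step's barrier moves from B3LYP-D3(BJ)/def2-SVP, 4.1 kcal/mol, to ωB97M-V/def2-TZVP, 7.3 kcal/mol. Over 386 steps of the class, computed alike, that change has a median of +2.8 kcal/mol; its middle eight tenths run from +1.4 kcal/mol to +4.1 kcal/mol: this step lies inside that span. The barrier at B3LYP-D3(BJ)/def2-SVP with the class's median added came within 1.4 kcal/mol of the barrier at ωB97M-V/def2-TZVP in eight of ten or more of these steps: allow for as much on a next step of the class. For this step the sum is 6.9 kcal/mol and the barrier at ωB97M-V/def2-TZVP 7.3 kcal/mol: 0.4 kcal/mol apart, within the allowance; with nothing added the two barriers lie 3.2 kcal/mol apart; this step is one of the 386 steps counted.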